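Question: which bonds change in each of the two computed steps that begin with `[H]/N=C/C(C)CNC`, what does each saddle point look like, and what energy profile belongs to this chain of steps?

Answer. With its labels the first structure is `[H]/[N:3]=[CH:10]/[CH:2]([CH3:11])[CH2:7][NH:6]C`. As drawn, N3 is doubly bonded to C10 and carries one hydrogen. C10 is singly bonded to C2. C2 carries two carbon substituents, the methyl carbon C11 and the methylene carbon C7. C7 is bonded to N6, an amine nitrogen that bears a methyl group and the hydrogen H6. Counting from N3 over C10, C2, C7 and N6 to H6 gives six atoms in a row. H6 stands at one tip of that row and N3 at the opposite tip. On the opening step: in step 1 N3-H6 forms and N6-H6 and C7-C2 break. At its transition state the reacting atoms form a ring of six atoms. The drawings fix what the remaining bonds of this ring do. C7-N6 rises to a double bond, C10-C2 rises to a double bond, and N3-C10 drops to a single bond.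

How far apart are the reacting atoms at the saddle point? The optimised structure has lengths of 1.35 Å for N3-H6 and 1.23 Å for N6-H6 and 2.38 Å for C7-C2 at the saddle point of step 1. A word on terms comes next: by bond order is meant the Wiberg bond order in the IAO basis, by charge the IAO charge, at B3LYP-D3(BJ)/def2-SVP on the data set's geometries. What are the bond orders of the one forming and the two breaking bonds? The calculation finds a bond order of 0.39 for N3-H6 at the saddle point of step 1, a bond order of 0.51 for N6-H6 and a bond order of 0.33 for C7-C2. The three bonds that only change their order show a bond order of 1.52 for C7-N6, a bond order of 1.46 for C10-C2 and a bond order of 1.44 for N3-C10.

The product side of this step is two molecules, `C=NC` and `C/C=C\N`, with labels `C[N:6]=[CH2:7]` and `[NH2:3]/[CH:10]=[CH:2]\[CH3:11]`. One of them holds N6, its methyl group and C7, and C7 is a methylene carbon doubly bonded to nitrogen. N6 has only carbon neighbours there. Its partner holds N3 as an amino group with the former H6 on it, the double bond between C10 and C2, and the methyl carbon C11 on C2. The carbon skeleton of the reactant has been divided between the two molecules at the place where C7 was bonded to C2.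

An atom keeps its label through the whole chain. Among like atoms of a molecule, which one carries a label on is our convention, no finding.

The second step has these two molecules as its reactants. In `[CH2:7]=[N:6]C` the double bond stands between C7 and N6. In `[CH3:11]/[CH:2]=[CH:10]\[NH2:3]` C10 is doubly bonded to C2, and C2 carries C11, whose three hydrogens include H11. Laid side by side, N6, C7, C10, C2, C11 and H11 are six atoms. What changes among them? Here in step 2 C7-C10 and N6-H11 form and C11-H11 breaks. The reacting atoms form a ring of six atoms at this transition state too. The drawings fix the other three bonds of the ring. C10-C2 drops to a single bond, C11-C2 rises to a double bond, and C7-N6 drops to a single bond.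

What does this saddle point look like? Its geometry has lengths of 2.40 Å for C7-C10 and 1.20 Å for N6-H11 and 1.53 Å for C11-H11 at the saddle point of step 2. The two forming bonds and the breaking bond come out with a bond order of 0.29 for C7-C10, a bond order of 0.56 for N6-H11 and a bond order of 0.33 for C11-H11. For the bonds that only change their order the computed values are a bond order of 1.45 for C10-C2, a bond order of 1.35 for C11-C2 and a bond order of 1.46 for C7-N6.

The product is one molecule, `C=CC(N)CNC`, with labels `C[NH:6][CH2:7][CH:10]([NH2:3])[CH:2]=[CH2:11]`. In it C7 is bonded to C10. C10 carries the amino group of N3 and a vinyl group made of C2 and C11. N6 is an amine nitrogen that bears the former H11, a methyl group and C7. None of the drawn molecules holds a ring.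

From the first structure to the last, by the labels: N3-H6, C7-C10 and N6-H11 are there at the end and were not at the start; N6-H6, C7-C2 and C11-H11 were there at the start and are not at the end.

How high do the two saddle points stand, and where does each side lie?

All energies here are electronic energies, without zero-point or thermal corrections, at B3LYP-D3/TZVP in the gas phase; a barrier counts from the side before its step, each molecule optimised on its own. Bond orders and charges are ours, at B3LYP-D3(BJ)/def2-SVP on the RGD1 data set's geometries; the energies, at B3LYP-D3/TZVP, are the set's own; it tied each saddle point to its reaction by a trained classifier and reports no path followed from any of them at a DFT level. We have joined these steps, which the data set holds as separate entries: one entry's product side is the next entry's reactant side, and its energies in the two entries agree within 0.05 kcal/mol. The numbers do not say that a molecule would take this road. The profile in kcal/mol, heights counted from the starting molecule: step 1, a barrier of 39.0 to a saddle point at 39.0, products at 18.5; step 2, a barrier of 31.5 to a saddle point at 50.0, product at 6.8.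

How is the height of a saddle point made up? Shown on one step: the products of step 1 lie 18.5 kcal/mol above the starting molecule; step 2's barrier is 31.5 kcal/mol; so its saddle point lies 50.0 kcal/mol above the starting molecule. Where is the top of the profile? In the calculation the highest point of this chain is the saddle point of step 2, 50.0 kcal/mol above the starting molecule. Which rise is the largest? By these energies the largest rise from a point of this chain to a later saddle point is 50.0 kcal/mol, from the starting molecule to the saddle point of step 2. Where does the last side stand? On that point, this chain ends 6.8 kcal/mol above the starting molecule. What lies on either side of the two molecules between the steps? For them, from the products of step 1 the way back is lower than the way on: 20.5 kcal/mol back over step 1's saddle point, 31.5 kcal/mol on over step 2's. What do the two measures of height give when they are set side by side? Here the largest barrier is step 1's, 39.0 kcal/mol; the largest rise, 50.0 kcal/mol, runs from the starting molecule to step 2's saddle point: judged by electronic energy, no step of this chain is called the slowest.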